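Here is the step, and I take it forward from the structures: `N#Cc1ccc([CH:10]=[CH2:5])cc1.FC(F)(F)[C:4](=[O:3])[O:7][OH:6]>>N#Cc1ccc([C@H:10]2[CH2:5][O:6]2)cc1.FC(F)(F)[C:4]([OH:3])=[O:7]`. The forecaster thought that O6 would pass to C5 and C10 in one act. It reasoned that O6-O7 would break and H6 would move to O3 in that same act.

The step drawn here, read from left to right, is an epoxidation of an alkene by a peracid (the Prilezhaev reaction). Partner A is `[CH2:5]=[CH:10]c1ccc(C#N)cc1`, which bears C5 and C10, and partner B is `[O:3]=[C:4]([O:7][OH:6])C(F)(F)F`, which bears O3, C4, O6, O7 and H6.

I go through the drawing atom by atom and commit to what it gives me. Partner A has a benzene ring with the cyano group at one end. At the para position stands the vinyl group, with C10 on the ring and C5 as the methylene end. In partner B, C4 carries the trifluoromethyl group, a double bond to O3 and a single bond to O7. O7 is joined to O6, and O6 holds H6. On the right of the arrow, O6 bridges C5 and C10, and the former H6 sits on O3. Three bonds form: C5-O6, C10-O6 and H6-O3. Two break: O6-H6 and O6-O7. C5-C10 drops to a single bond. O7-C4 rises to a double bond, and C4-O3 drops to a single bond. That is my inventory.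

Back to the forecaster's reasoning. The forecaster reasoned that the trifluoromethyl group would make O6 a much better electrophile. It argued that the same group would weaken O6-O7 and lower the barrier considerably. The para cyano group on partner A should work against the attack and raise the barrier somewhat. The forecaster judged these two effects against each other to reach its figure for the barrier. It reasoned that O6-O7 would be roughly midway to breaking at the transition state because the bonds to the alkene would have to grow first. It expected H6 to stay on O6 with only a slight loosening toward O3. The transfer of H6 was thought to finish beyond the saddle. With oxygen transfer and peroxide cleavage midway and the proton lagging, the forecaster concluded that the transition state would be central.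

I turn to the computed structures now. I need a saddle point to talk about, and the calculation locates one with a single imaginary frequency of 433i cm-1. Along the path the bonds change in one stage. Of the stretching of the several forming and breaking bonds in the imaginary mode, C5-O6 makes up 46%. Of the stretching of the several forming and breaking bonds in the imaginary mode, O6-O7 makes up 33%.

I take the peroxide bond now. The path starts from O6-O7 at 1.43 Å at the reactant end of the path and reaches O6-O7 at 1.79 Å at the transition state. The forecast of 1.85 Å for O6-O7 was 0.06 Å too long, which counts as a hit.

My next stop is the proton. The optimised structures go from O6-H6 at 0.99 Å at the reactant end of the path to O6-H6 at 1.00 Å at the transition state. The forecast of 1.02 Å for O6-H6 was 0.02 Å too long, which counts as a hit. On the receiving side I find H6-O3 at 1.75 Å, and further on comes H6-O3 at 1.00 Å at the product end of the path.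

Now the two carbons of the alkene. C10-O6 at the transition state, 2.34 Å, is longer than C5-O6, 1.99 Å. The path then arrives at C5-O6 at 1.44 Å at the product end of the path and C10-O6 at 1.43 Å.

Geometry is settled, so I move to energies, and I fix the terms once. The level is ωB97M-V/def2-TZVP//B3LYP-D3(BJ)/def2-SVP in the gas phase, the energies are given in free energy (low modes after Grimme, 1 atm) and a barrier is counted from the complex of the two partners, unless something else is named. What did this geometry cost each partner? The electronic distortion energy of partner B at B3LYP-D3(BJ)/def2-SVP in the gas phase, 22.3 kcal/mol, is larger than that of partner A, 1.5 kcal/mol. Set against that stands an electronic interaction energy of -15.6 kcal/mol between the two distorted partners at the transition state at B3LYP-D3(BJ)/def2-SVP in the gas phase. Across the whole step, the calculation arrives at a reaction energy of -52.5 kcal/mol at ωB97M-V/def2-TZVP//B3LYP-D3(BJ)/def2-SVP in the gas phase, in free energy (low modes after Grimme, 1 atm), between the minima at the two ends of the path.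

How high is the climb? One set of structures, the saddle point and the minima on both sides as optimised at B3LYP-D3(BJ)/def2-SVP, gives a barrier in free energy (low modes after Grimme, 1 atm) above the complex of the two partners in the gas phase of 17.1 kcal/mol at B3LYP-D3(BJ)/def2-SVP, 13.3 kcal/mol at B3LYP-D3(BJ)/def2-TZVP, 20.0 kcal/mol at PBE0-D3(BJ)/def2-SVP, 26.7 kcal/mol at ωB97X-D/def2-SVP and 25.5 kcal/mol at ωB97M-V/def2-TZVP. The blind forecast of 14.0 kcal/mol for the barrier in free energy (low modes after Grimme, 1 atm) above the complex of the two partners at ωB97M-V/def2-TZVP//B3LYP-D3(BJ)/def2-SVP in the gas phase was 11.5 kcal/mol too low.

One question remains: the look of the transition state. The charges are IAO charges and the bond orders are of Wiberg's kind, in the IAO basis, at B3LYP-D3(BJ)/def2-SVP. On the oxygen that travels, I note C5-O6 with a bond order of 0.35 at the transition state and C10-O6 with a bond order of 0.18. On the bonds that break, the bond order of O6-H6 at the transition state, 0.75, is larger than that of O6-O7, 0.54.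

How far has each bond come? O6-O7 stands at 44% of its change in bond order at the transition state. C5-O6 stands at 37% of its change in bond order. C10-O6 stands at 19% of its change in bond order. At the proton, H6-O3 stands at 8% of its change in bond order. O6-H6 stands at 5% of its change in bond order. Over all of them, on average the several forming and breaking bonds stand at 23% of their change in bond order. The blind forecast that the transition state would be central does not hold: this is an early transition state.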